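`C[C:6]#[N+:8][S-:3].C[C:9]1=[CH:7]CCCC1=O>>C[C:6]1=[N:8][S:3][C@:9]2(C)C(=O)CCC[C@H:7]12`

`C[C:6]#[N+:8][S-:3].CO[C:9]1=[CH:7]CCCC1=O>>CO[C@@:9]12C(=O)CCC[C@@H:7]1[C:6](C)=[N:8][S:3]2`

Taken from left to right as drawn, the one reaction is a 1,3-dipolar cycloaddition of a nitrile sulfide to an alkene and so is the other.

The methyl member and the methoxy member have the same nitrile sulfide on the left-hand side: a chain of C6, N8 and S3 with a methyl group on C6, a triple bond C6-N8, a formal positive charge on N8 and a formal negative charge on S3. Its partner in each is a six-membered ring ketone with a double bond C7-C9, where C9 is bonded to the ketone carbon and C7 carries a hydrogen. On the right-hand side of each stands one neutral molecule, with a five-membered ring fused to the six-membered ring. Two bonds are new there, C6-C7 and S3-C9, and no bond is gone. C6-N8 is a double bond on the right-hand side and C7-C9 a single bond, the shared edge of the two rings; the formal charges are absent. The one group changed is the substituent on C9: a methyl group in the methyl member, a methoxy group, bonded through its oxygen, in the methoxy member. On both sides it stands directly on an atom whose bonds change: on the alkene carbon C9 on the left-hand side, and on the right-hand side on the ring-fusion carbon C9, which is bonded to S3.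

A reaction energy is, for both members, the difference between the separate, relaxed molecules of the two sides, left-hand side subtracted from right-hand side; the structures of reactants and products were optimised once, at B3LYP-D3(BJ)/def2-SVP, and their harmonic frequencies come from that level too; a difference of 1.0 kcal/mol or less is too close to call; above that, the lower reaction energy is the more negative or less positive one; the four reaction energies are computed at B3LYP-D3(BJ)/def2-SVP for the gas phase; zero-point correction means adding, for each molecule, the energy that its harmonic vibrations keep at absolute zero.

In electronic energy, -38.2 kcal/mol is computed as the reaction energy of the methyl member, -39.1 kcal/mol as that of the methoxy member; the two differ by 0.9 kcal/mol: too close to call.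

For the reaction energy in the zero-point-corrected energy the calculation returns -34.5 kcal/mol for the methyl member and -36.0 kcal/mol for the methoxy member: a difference of 1.5 kcal/mol, and the methoxy member lies lower.

Subtracting the methyl member's reaction energy from the methoxy member's gives the energy of a formal exchange: the methoxy member's reaction forwards, the methyl member's backwards.

On going from electronic energy to the zero-point-corrected energy the reaction energy of the methyl member shifts by +3.7 kcal/mol, the one of the methoxy member by +3.1 kcal/mol; the difference was -0.9 kcal/mol and becomes -1.5 kcal/mol: a change of 0.6 kcal/mol.

For this class the count runs over 1,131 pairs, which draw on 621 reactions: a reaction energy shifts by 3.9 kcal/mol in the median, a difference by 0.3 kcal/mol (sizes only); eight in ten differences change by 0.7 kcal/mol at most; ranking is possible in electronic energy for 879 pairs: in the zero-point-corrected energy the ranking comes out the same in 833, opposite in none, too close to call in 46; this pair was itself counted.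

On a further pair from this class, the difference in electronic energy serves as the estimate in the zero-point-corrected energy, to within 0.7 kcal/mol eight times out of ten; the lower member stays the lower in 833 of 879 pairs that can be ranked; single reaction energies are shifted at least twice as much, 3.9 kcal/mol against 0.3 kcal/mol in the median; what is measured is the change of the kind of energy, not the error of the harmonic treatment.

This pair's own difference changes by 0.6 kcal/mol between the two settings, within the rule's 0.7 kcal/mol; and a ranking is possible in the zero-point-corrected energy (the methoxy member lower) but not in electronic energy.

How often such an estimate holds was counted on some computed cases of the class; for further cases it may hold less often.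

The electronic reaction energies are better taken from ωB97M-V/def2-TZVP, which on the same geometries gives -45.6 kcal/mol for the methyl member and -45.9 kcal/mol for the methoxy member.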